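Seeing `CC(=O)[CH2:4][C@@H:1](C(F)(F)F)[O:2][CH:9]=[O:5]>>CC(=O)/[CH:4]=[CH:1]\C(F)(F)F.[O:2]=[CH:9][OH:5]`, the forecaster thought that the carbonyl oxygen O5 would reach back to pluck H4 from C4 through a ring of six atoms. The step drawn here, read from left to right, is an ester pyrolysis (syn elimination of an acid from a carboxylic or carbonic ester). C4 carries H4 and stands between the acetyl carbonyl carbon and C1. C1 bears the trifluoromethyl group and O2, and O2 is joined to C9 of the formate group, whose carbonyl oxygen is O5. H4-C4 and C1-O2 break and H4-O5 forms. C4-C1 rises to a double bond, O2-C9 rises to a double bond, and C9-O5 drops to a single bond.

The forecaster reasoned that H4 would be acidic because it stands alpha to the ketone carbonyl. It reasoned that the ketone could delocalize the negative charge developing on C4 and that this would lower the barrier relative to an unactivated ester. The forecaster argued that the trifluoromethyl group on C1 would destabilize positive charge there. It inferred that C1-O2 should resist stretching and stay comparatively short at the saddle point. The forecaster judged the assembly of a cyclic array of partial bonds to be intrinsically costly. It expected the acidic hydrogen to trim that cost and the trifluoromethyl group to add some back. A small further cost was expected from the arrangement in which the ketone carbonyl is turned s-cis to the forming C4-C1 double bond and the acetyl and trifluoromethyl groups are cis to one another. The forecaster concluded with a definite value for the barrier. The forecaster pictured H4 roughly midway between C4 and O5, and it pictured a stretched C1-O2 in a transition state that would be central overall.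

The energy of the step comes next, and here the level is ωB97M-V/def2-TZVP//B3LYP-D3(BJ)/def2-SVP in the gas phase, energies are told in electronic energy and a barrier is measured from the minimum at the reactant end of the path, save where something else is named. The climb to the saddle point is, in the calculation, a barrier that comes to 49.7 kcal/mol in electronic energy above the minimum at the reactant end of the path at ωB97M-V/def2-TZVP//B3LYP-D3(BJ)/def2-SVP in the gas phase. The blind forecast of 38.0 kcal/mol for the barrier in electronic energy above the minimum at the reactant end of the path at ωB97M-V/def2-TZVP//B3LYP-D3(BJ)/def2-SVP in the gas phase came out 11.7 kcal/mol too low. The balance between the two ends of the step is a reaction energy that comes to 9.5 kcal/mol in electronic energy between the minima at the two ends of the path at ωB97M-V/def2-TZVP//B3LYP-D3(BJ)/def2-SVP in the gas phase. Along the reaction coordinate, the path runs in one stage.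

Now the geometry. Reference lengths come from the two ends of the path, with an H4-C4 distance of 1.10 Å at the reactant end of the path, a C1-O2 distance of 1.42 Å and an H4-O5 distance of 1.00 Å at the product end of the path. At the saddle point the migrating hydrogen stands between C4 and O5, with an H4-C4 distance of 1.50 Å at the transition state and an H4-O5 distance of 1.15 Å. That puts H4 closer to O5 than the roughly midway position that the forecaster pictured. The forecast of 1.25 Å for H4-O5 came out 0.10 Å too long, which counts as a hit. For the carbon-oxygen bond, the optimised structure has a C1-O2 distance of 1.77 Å. The forecast of 1.95 Å for C1-O2 came out 0.18 Å too long.

Lengths alone leave open how much of each bond remains, and the bond orders are of Wiberg's kind, in the IAO basis and the charges are IAO charges, at B3LYP-D3(BJ)/def2-SVP. The three drawn changes appear at the saddle point as a bond order of 0.51 for H4-O5 at the transition state, a bond order of 0.31 for H4-C4 and a bond order of 0.52 for C1-O2. The bond order of H4-C4 at the transition state, 0.31, is smaller than that of C1-O2, 0.52. The remaining bonds of the ring come to a bond order of 1.26 for C4-C1 at the transition state, a bond order of 1.46 for O2-C9 and a bond order of 1.44 for C9-O5. The hydrogen in transit begins as H4 with a charge of 0.18 e at the reactant end of the path and stands at the saddle point as H4 with a charge of 0.31 e at the transition state. The oxygen receiving it begins as O5 with a charge of -0.43 e at the reactant end of the path and reaches the saddle point as O5 with a charge of -0.40 e at the transition state.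

How far has each bond come? H4-O5 has covered 70% of the way to its product bond order, and H4-C4 has covered 67% of the way to its product bond order. For the carbon-oxygen bond, C1-O2 has covered 44% of the way to its product bond order. At the transition state, H4-C4 is further along than C1-O2. The three forming and breaking bonds have made 60% of their change in bond order on average at the transition state, with a synchronicity of 0.86 at the transition state. The blind forecast that the transition state would be central does not hold: the saddle point is late.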